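Bonds to make and break, as drawn in `CS[C:6](=[S:7])[O:1][c:8]1cccc(OC(C)C)c1>>CS[C:6]([S:7][c:8]1cccc(OC(C)C)c1)=[O:1]`: C8-S7 forms and C8-O1 breaks. The step drawn here, read from left to right, is a 1,3 shift of an aryl group from oxygen to sulfur in O-aryl thiono compounds. The reactant is built round C6, which has three partners: S7 by a double bond, O1 by a single bond, and the sulfur of a methylsulfanyl group by a single bond. S7 is a terminal atom on this side, with C6 as its one partner. O1 has two partners, C6 and C8, and the reacting atoms make the chain S7, C6, O1, C8. C8 is a carbon of a benzene ring, and both ring carbons beside it carry hydrogen. The ring has one further substituent, an isopropoxy group, meta to C8. The product is an isomer of the reactant, and its chain of reacting atoms runs O1, C6, S7, C8. O1 is the terminal atom here, with C6 as its one partner, and O1-C6 rises to a double bond. C6-S7 drops to a single bond, and S7 now links C6 to the ring. C6 in the product is a carbonyl carbon with two sulfur atoms on it: one bears the methyl group and the other, S7, bears the aryl ring. C8 has oxygen as its neighbour outside the ring in the reactant and sulfur in the product. All energies are electronic energies in the gas phase; reaction energies are differences between the reactant and the product, each at its lowest located minimum; one set of geometries, optimised at B3LYP-D3(BJ)/def2-SVP, serves both levels. At M06-2X/def2-TZVP this step's reaction energy is -13.5 kcal/mol; at ωB97M-V/def2-TZVP it is -14.6 kcal/mol, a shift of -1.1 kcal/mol. Within the class, over 253 counted steps, the shift has its median at -1.2 kcal/mol; -1.5 kcal/mol to -1.1 kcal/mol holds eight of ten; this step, one of those counted, lies at the upper end of that span. As to a further step of the class, the reaction energy at ωB97M-V/def2-TZVP is estimated as the one at M06-2X/def2-TZVP less 1.2 kcal/mol, give or take 0.3 kcal/mol (how far that span reaches from its median); it is the shift's spread that the margin measures: how near either level comes to the true value is another matter. On this step: -13.5 kcal/mol less 1.2 kcal/mol gives -14.7 kcal/mol; the value computed at ωB97M-V/def2-TZVP is -14.6 kcal/mol, a gap of 0.1 kcal/mol, inside the margin; if the 1.2 kcal/mol is left out, the gap comes to 1.1 kcal/mol.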